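`C[B:9](C)[O:6][CH:4]=[CH2:2].COC(OC)[CH:5]=[O:8]`

When we swap one group on C5, what happens to the barrier, and what happens to the C2-C5 distance at the transition state? Let us put the reaction on the board, with the dimethoxymethyl member drawn out: `C[B:9](C)[O:6][CH:4]=[CH2:2].COC(OC)[CH:5]=[O:8]>>COC(OC)[C@H:5]([CH2:2][CH:4]=[O:6])[O:8][B:9](C)C`. For the other member we keep the same boron partner, `C=COB(C)C`, and replace the carbonyl partner with `O=Cc1cc(F)cc(F)c1`, which carries a 3,5-difluorophenyl group in place of dimethoxymethyl.

Reading the labels, C2-C5 forms, B9-O8 forms and O6-B9 breaks, and the reacting atoms form a ring of six atoms. C4-O6 rises to a double bond, while C2-C4 and O8-C5 each drop to a single bond. The group we changed sits directly on C5, an atom that gains a bond. We have two things to ask: how high is the barrier in each member, and what does each transition state look like?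

We begin with the energies, and unless something else is named, barriers are counted from the separated molecules and given in electronic energy, in the gas phase, at ωB97M-V/def2-TZVP//B3LYP-D3(BJ)/def2-SVP. The calculation finds that from the 3,5-difluorophenyl member to the dimethoxymethyl member the barrier in electronic energy above the separated molecules at ωB97M-V/def2-TZVP//B3LYP-D3(BJ)/def2-SVP in the gas phase goes down by 1.4 kcal/mol, from 3.9 kcal/mol to 2.5 kcal/mol.

Now we go to the saddle points, and bond orders are Wiberg bond orders in the IAO basis and charges are IAO charges, at B3LYP-D3(BJ)/def2-SVP. The group stands on C5. The bond to ask about now is C2-C5. How long is it in each member? C2-C5 at the transition state of the dimethoxymethyl member, 2.45 Å, is longer than that bond at the transition state of the 3,5-difluorophenyl member, 2.21 Å.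

Then we follow the boron as it travels from O6 to O8. What is the new bond doing? B9-O8 at the transition state of the 3,5-difluorophenyl member, 1.56 Å, is shorter than that bond at the transition state of the dimethoxymethyl member, 1.62 Å. And the bond that breaks? O6-B9 at the transition state of the dimethoxymethyl member, 1.50 Å, is shorter than that bond at the transition state of the 3,5-difluorophenyl member, 1.54 Å. Within each member, which boron bond has come further? At the transition state of the 3,5-difluorophenyl member, B9-O8 is further along than O6-B9, and B9-O8 is further along than O6-B9 at the transition state of the dimethoxymethyl member. We can also set the carbon bond beside the boron bond: at the transition state of the dimethoxymethyl member, C2-C5 is less advanced than B9-O8. Where does each saddle point sit along the path? The transition state of the dimethoxymethyl member is early, and the transition state of the 3,5-difluorophenyl member is central.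

What charge do the two oxygens carry as the boron passes between them? We take O8, then O6. The charge on O8 at the transition state of the 3,5-difluorophenyl member, -0.33 e, is more negative than that at the transition state of the dimethoxymethyl member, -0.27 e. The charge on O6 at the transition state of the 3,5-difluorophenyl member, -0.32 e, is more positive than that at the transition state of the dimethoxymethyl member, -0.35 e. Elsewhere in the ring, the two members are about the same in the charge on C2, the charge on B9 and the charge on C5, all at the transition state.

The step ends with B9 on O8, in `COC(OC)[C@H](CC=O)OB(C)C` and `CB(C)O[C@@H](CC=O)c1cc(F)cc(F)c1`. How do the two ends compare? The reaction energy in electronic energy between the separate, relaxed molecules of the two sides at ωB97M-V/def2-TZVP//B3LYP-D3(BJ)/def2-SVP in the gas phase for the dimethoxymethyl member, -32.0 kcal/mol, is lower than that for the 3,5-difluorophenyl member, -25.7 kcal/mol.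

What, then, of the barrier and the C2-C5 distance at the transition state?

In this pair the lower barrier in electronic energy above the separated molecules at ωB97M-V/def2-TZVP//B3LYP-D3(BJ)/def2-SVP in the gas phase goes with the longer C2-C5 distance at the transition state.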